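`[Pd+:3]<-1([CH2:6][CH2:5]c2cnc(NS(=O)(c3cccc(c3C)Cl)=O)c(n2)OC)<-[n:2]2ccccc2-c2[n:4]1cccc2`

A: The organic partner is an ethyl chain held on Pd3 through its end carbon C6, and its inner carbon C5 carries a pyrazine ring with a methoxy group and a sulfonamide arm that ends in a benzene ring with chlorine and methyl groups. Here is the step: `[Pd+:3]<-1([CH2:6][CH2:5]c2cnc(NS(=O)(c3cccc(c3C)Cl)=O)c(n2)OC)<-[n:2]2ccccc2-c2[n:4]1cccc2>>[PdH+:3]<-1<-2(<-[n:2]3ccccc3-c3cccc[n:4]31)<-[CH:5](=[CH2:6]2)c1cnc(NS(=O)(=O)c2c(C)c(Cl)ccc2)c(OC)n1`.

B: What happens here is the loss of a beta hydrogen from a cationic palladium alkyl to the metal.

A: In the starting complex Pd3 carries bipyridine.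

B: A neural network potential named OrbMol v2 supplied geometries and energies.

A: At the start H5 and C5 are held by Pd3 in an agostic contact, which the drawing leaves out. In the drawing Pd3-H5 forms while C5-H5 breaks; C5 joins Pd3 as part of the bound alkene.

B: The complex bears one positive charge in all, and no counterion was included.

A: This is a single step of the cycle, from a complex treated as formed.

B: On Pd3, C6 lies opposite N4 at the start and the former H5 opposite N2 at the end, and no rearranged form was calculated.

A: The forecaster worked blind, with the drawing, the type of step and a note on the start, and no number.

B: The forecaster took the start for a beta-agostic cation, with C5-H5 leaning into the open site on Pd3, and reasoned that nothing had to dissociate or rotate, leaving only the cost of carrying H5 the rest of the way to the metal. It judged the path shallow for cationic palladium on a chelating bipyridine, a rigid and modest donor that kept the metal electrophilic. It placed H5 opposite N2, where a weak nitrogen partner tolerated the developing hydride, while C6, opposite N4, turned gradually from alkyl into alkene end. It then weighed the electron-poor ring on C5, which weakened C5-H5 by conjugating with the forming double bond, yet made H5 less hydridic and the alkene a poorer donor, and it let these effects nearly cancel. It set the sulfonamide arm aside as remote, a small matter unless it folded toward the cation. It settled on a low barrier and a saddle that was product-like in metal contact, with Pd3-H5 already near a finished hydride and C5-H5 well stretched.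

A: Now the calculation.

B: OrbMol v2 was fitted to ωB97M-V/def2-TZVPD; a small network trained at this level on like steps corrected the electronic energies.

A: Next come the energies.

B: Barriers count from the starting minimum, as gas-phase electronic energy, except where stated.

A: The step crosses a saddle point 2.9 kcal/mol above the start in electronic energy and has a barrier of 2.3 kcal/mol in free energy (298 K, one atmosphere, low modes treated after Grimme).

B: The barrier belongs to one starting conformer.

A: On the barrier in electronic energy the forecaster named 5.0 kcal/mol, which is 2.1 kcal/mol too high. Where does the step end?

B: The end lies at -0.6 kcal/mol in electronic energy against the start, which counts as level. In free energy at 298 K, the end minus the start is -0.1 kcal/mol.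

A: One barrier of the step, forward or back, is near the error of the method. Zero-point energy is missing from the electronic energies, and a hydrogen moves in this step.

B: The correction enters the electronic energy only, and the thermal terms are the potential's own.

A: Where is the hydrogen at the saddle?

B: In the first minimum C5-H5 is 1.26 Å, at the transition state 1.70 Å. Pd3-H5 runs from 1.54 Å in the transition structure to 1.51 Å in the second minimum.

A: The guess for C5-H5 at the saddle, 1.50 Å, proved 0.20 Å too short. The guess for Pd3-H5 in the transition state, 1.59 Å, turned out 0.05 Å too long.

B: In the first minimum Pd3-C5 is 2.26 Å, at the transition state 2.25 Å. Pd3-C6 runs from 1.99 Å through 2.08 Å in the transition state to 2.20 Å. At the transition state C6-C5 reads 1.40 Å; it is 1.47 Å in the first minimum and 1.37 Å in the second minimum.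

A: Pd3-N2 is 2.08 Å in the first minimum, 2.14 Å at the saddle point and 2.18 Å in the second minimum. In the first minimum Pd3-N4 is 2.14 Å, at the saddle point 2.10 Å, in the second minimum 2.07 Å. At the saddle point the angle N4-Pd3-H5 is 97°, in the second minimum 92°.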